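Notes to self on the methane loss from `[CH3:8][C@@H:3]1[O:4][CH2:1][C@H](C)O1`. Start with what is drawn. The ring has five members and two oxygens. C3 is the carbon that sits between both oxygens, and it carries the methyl carbon C8 plus one hydrogen. O4 links C3 to C1, the ring methylene carbon, and H1 is one of the hydrogens on C1. The other neighbour of C1 in the ring is the carbon bearing the second methyl group, which takes no part. With labels the step is `C[C@@H]1O[C@H:3]([CH3:8])[O:4][CH2:1]1>>C[C@@H]1O[CH:3]=[O+:4][CH-:1]1.[CH4:8]`.

Four changes to keep track of. C3-C8 breaks. C1-H1 breaks. C8-H1 forms, which gives methane. O4-C3 rises to a double bond. In the drawn product O4 carries a formal positive charge and C1 a formal negative one. The reacting atoms C1, O4, C3, C8 and H1 make a ring of five atoms at the transition state.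

What would one guess from the structures alone? The forecaster reasoned that a product with two separated and unsupported charges should lie high above the reactant. It reasoned that the transition state should therefore look like the product, so a late one was expected. On the two bonds to H1, the forecaster thought that the methyl carbon could take a hydrogen only once its bond to the acetal carbon had stretched. It expected C1-H1 to change before C8-H1, and it expected C8-H1 to close only in the final part of the path. The forecaster pictured this as two stages through a single saddle, where the carbon-carbon cleavage and the loosening at C1 would come ahead of the capture of H1. The forecaster judged the hydrogen transfer across the small ring to be geometrically awkward, so a very large barrier was expected.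

Now along the path. Conventions, once: unless something else is named, an energy here is an electronic energy at B3LYP-D3(BJ)/def2-SVP in the gas phase, and a barrier is counted from the minimum at the reactant end of the path. Also, the bond orders are of Wiberg's kind, in the IAO basis and the charges are IAO charges.

Near the reactant end the thing to look at is the distance from the methyl carbon to the acetal carbon, next to the two contacts of H1. The calculation gives that at 4% of the stretch of the path in which the bonds change the electronic energy at B3LYP-D3(BJ)/def2-SVP in the gas phase is 36.0 kcal/mol above the minimum at the reactant end of the path, with C8-H1 at 2.28 Å (bond order 0.01), C1-H1 at 1.10 Å (0.93), C3-C8 at 1.95 Å (0.86).

Next check is the middle of the stretch, where the question is where H1 stands between its two carbons. There, at 49% of that stretch the energy is 83.4 kcal/mol, with C8-H1 at 1.72 Å (bond order 0.17), C1-H1 at 1.17 Å (0.77), C3-C8 at 2.36 Å (0.55).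

Where is the top? According to the calculation, the transition state lies at 60% of the stretch of the path in which the bonds change. On the position: the blind forecast that the transition state would be late does not hold: judged by how far the bond changes have come, the transition state is central.

How are the two bonds to H1 placed relative to each other? From the calculation, C1-H1 reaches half of its change at 59% of the stretch of the path in which the bonds change, and C8-H1 reaches half of its change at 59% of that stretch. At the saddle itself, C1-H1 and C8-H1 are about equally far along at the transition state. On the sequence: the blind forecast that C1-H1 would change before C8-H1 along the path stays open: the calculation does not settle it. On the shape of the path: the forecast that the path would run in two stages does not hold: along the path the bonds change in one stage.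

Finally the height. For the path's own level the calculation gives a barrier of 93.3 kcal/mol in electronic energy above the minimum at the reactant end of the path at B3LYP-D3(BJ)/def2-SVP in the gas phase. The single-point check on the same geometries gives a barrier of 98.6 kcal/mol in electronic energy above the minimum at the reactant end of the path at ωB97M-V/def2-TZVP//B3LYP-D3(BJ)/def2-SVP in the gas phase. On the height: the blind forecast of 100.0 kcal/mol for the barrier in electronic energy above the minimum at the reactant end of the path at B3LYP-D3(BJ)/def2-SVP in the gas phase came out 6.7 kcal/mol too high.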